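On seeing the structures, the forecaster thought of a weak nitrogen-oxygen bond joined to an excellent leaving group. The step as drawn runs `C[C:9](=O)[O:4][N-:8][C:6](=[O:1])[c:7]1ccco1>>C[C:9](=O)[O-:4].c1co[c:7]([N:8]=[C:6]=[O:1])c1`. As drawn, from left to right, this step is a Lossen rearrangement of an O-acyl hydroxamate anion to an isocyanate and a carboxylate ion.

The drawing can be read atom by atom. The anion carries its formal negative charge on N8. N8 is bonded to the carbonyl carbon C6 and to O4, and O4 bears the acetyl group through C9. The ring in the anion is five-membered and holds one oxygen. Its carbon C7 is the ring atom bonded to C6, and C7 stands next to the ring oxygen. Comparing the two sides, C7-N8 forms, C7-C6 breaks and N8-O4 breaks. C6-N8 rises to a double bond, and N8, C6 and O1 make up the isocyanate on the intact ring. O4 leaves with the acetyl group as the carboxylate ion, which takes the formal negative charge with it.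

The forecaster reasoned that acetate would leave easily with its charge shared over two oxygens. It argued that the anionic nitrogen would push electron density into the breaking N8-O4 bond. The forecaster assumed that the surrounding medium would stabilise the departing acetate. The forecaster thought that the ring oxygen would donate into C7. It reasoned that C7 could then bridge C6 and N8 in a three-centre arrangement, and that this bridge would stabilise the electron deficiency developing at nitrogen. All of these features were expected to keep the barrier down.

For the geometry, the forecaster expected one concerted motion in which C7 would migrate from C6 to N8 as N8-O4 broke. The cleavage of N8-O4 was expected to run ahead, because the forecaster judged that bond weak and its leaving group excellent. The C7-C6 bond should be stretched yet still far from broken as the ring carbon started to bridge toward nitrogen. The forecaster concluded that the transition state would stand at the centre of the path, since one coordinate would be advanced and the other early, with the formation of isocyanate and acetate still to come.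

The calculated path takes up these items one at a time. For the energies of this step, the level is ωB97M-V/def2-TZVP//B3LYP-D3(BJ)/ma-def2-SVP (with p functions on hydrogen) in a conductor-like polarizable continuum model of water and the energies are given in electronic energy, unless something else is named; a barrier is counted from the minimum at the reactant end of the path; the geometries were optimised in that medium too. For the step as a whole the calculation gives a reaction energy in electronic energy between the minima at the two ends of the path at ωB97M-V/def2-TZVP//B3LYP-D3(BJ)/ma-def2-SVP (with p functions on hydrogen) in a conductor-like polarizable continuum model of water that comes to -28.3 kcal/mol. Standing in the way is a barrier in electronic energy above the minimum at the reactant end of the path at ωB97M-V/def2-TZVP//B3LYP-D3(BJ)/ma-def2-SVP (with p functions on hydrogen) in a conductor-like polarizable continuum model of water that comes to 31.2 kcal/mol. The blind forecast of 17.0 kcal/mol for the barrier in electronic energy above the minimum at the reactant end of the path at ωB97M-V/def2-TZVP//B3LYP-D3(BJ)/ma-def2-SVP (with p functions on hydrogen) in a conductor-like polarizable continuum model of water was 14.2 kcal/mol too low.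

The geometry begins with the bond to the leaving group. The path opens with an N8-O4 distance of 1.44 Å at the reactant end of the path and passes through an N8-O4 distance of 2.11 Å at the transition state. The forecast of 1.95 Å for N8-O4 was 0.16 Å too short.

The bond between the ring and the carbonyl carbon comes next. Here the path opens with a C7-C6 distance of 1.50 Å at the reactant end of the path and passes through a C7-C6 distance of 1.54 Å at the transition state. The forecast of 1.75 Å for C7-C6 was 0.21 Å too long.

The new bond to nitrogen stands at a C7-N8 distance of 1.87 Å and ends with a C7-N8 distance of 1.36 Å at the product end of the path.

How far have the bonds come? By bond order is meant the Wiberg bond order in the IAO basis, by charge the IAO charge, at B3LYP-D3(BJ)/ma-def2-SVP (with p functions on hydrogen). The optimised saddle point has N8-O4 with a bond order of 0.28 at the transition state, C7-C6 with a bond order of 0.76 and C7-N8 with a bond order of 0.39. Beside them stand C6-N8 with a bond order of 1.58, C6-O1 with a bond order of 1.55 and C9-O4 with a bond order of 1.38. The charges run from -0.27 e on O4 at the reactant end of the path to -0.56 e on O4 at the transition state, and from -0.40 e on N8 at the reactant end of the path to -0.30 e on N8 at the transition state.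

The path has a single stage. On the sequence, along the path N8-O4 changes before C7-N8, and along the path C7-C6 lags behind N8-O4. N8-O4 has made 69% of its change in bond order at the transition state. Of the two bonds at C7, C7-N8 has made 35% of its change in bond order and C7-C6 has made 24% of its change in bond order. On average the three forming and breaking bonds stand at 43% of their change in bond order, with a synchronicity of 0.69 at the transition state. The blind forecast that the transition state would be central holds: the saddle point is central.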